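Look at the bonds to be made and broken in this step: `C[C:7]([O:2][CH2:9][C:4](C1OCCO1)=[CH2:3])=[S:1]>>C[C:7](=[O:2])[S:1][CH2:3][C:4](C1OCCO1)=[CH2:9]`. S1-C3 forms, and O2-C9 breaks. What else changes in the drawing? Follow the atoms around: C7-O2 rises to a double bond and S1-C7 drops to a single bond, while C9-C4 rises to a double bond and C4-C3 drops to a single bond. C4 also carries a five-membered ring with two oxygen atoms, and you will find that ring drawn alike on both sides. The step drawn here, read from left to right, is a concerted [3,3] rearrangement of an O-allylic thiono compound to the S-allylic thiolo compound.

Where does the saddle point come from? It was optimised at B3LYP-D3(BJ)/def2-SVP, and so were the minima on both sides. At the saddle point the reacting atoms form a ring of six atoms, in a chair shape. Every other level you will meet today is a single point on those geometries. That leaves three questions open for you. How high does the saddle point lie above the reactant? Where does the product lie? And how far do these numbers differ from level to level?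

The level is B3LYP-D3(BJ)/def2-SVP in the gas phase and the energies are given in electronic energy, unless something else is named; a barrier is counted from the reactant at its lowest located minimum. For the saddle point, the calculation arrives at a barrier in electronic energy above the reactant at its lowest located minimum at B3LYP-D3(BJ)/def2-SVP in the gas phase that comes to 28.7 kcal/mol. And the product? Here you meet a reaction energy of -12.1 kcal/mol in electronic energy between the reactant and the product, each at its lowest located minimum at B3LYP-D3(BJ)/def2-SVP in the gas phase.

Now keep the geometries and take away the dispersion term. What remains? On those geometries you get a barrier in electronic energy above the reactant at its lowest located minimum at B3LYP/def2-SVP//B3LYP-D3(BJ)/def2-SVP in the gas phase that comes to 31.4 kcal/mol, along with a reaction energy of -11.7 kcal/mol in electronic energy between the reactant and the product, each at its lowest located minimum at B3LYP/def2-SVP//B3LYP-D3(BJ)/def2-SVP in the gas phase. Put as a shift, at B3LYP-D3(BJ)/def2-SVP, in electronic energy, the D3(BJ) dispersion term lowers the barrier, counted from the reactant at its lowest located minimum, by 2.7 kcal/mol.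

Next, hold on to the dispersion term and turn to another basis set. What do you get with B3LYP-D3(BJ)/def2-TZVP? The saddle point stands at a barrier in electronic energy above the reactant at its lowest located minimum at B3LYP-D3(BJ)/def2-TZVP//B3LYP-D3(BJ)/def2-SVP in the gas phase that comes to 27.7 kcal/mol. For the product, you write down a reaction energy of -14.4 kcal/mol in electronic energy between the reactant and the product, each at its lowest located minimum at B3LYP-D3(BJ)/def2-TZVP//B3LYP-D3(BJ)/def2-SVP in the gas phase.

And B3LYP/6-31G(d)? On the same geometries you find a barrier in electronic energy above the reactant at its lowest located minimum at B3LYP/6-31G(d)//B3LYP-D3(BJ)/def2-SVP in the gas phase that comes to 30.4 kcal/mol, along with a reaction energy of -11.6 kcal/mol in electronic energy between the reactant and the product, each at its lowest located minimum at B3LYP/6-31G(d)//B3LYP-D3(BJ)/def2-SVP in the gas phase. With B3LYP-D3(BJ)/def2-SVP as the reference, B3LYP/6-31G(d)//B3LYP-D3(BJ)/def2-SVP gives a barrier, counted from the reactant at its lowest located minimum, that is 1.7 kcal/mol higher, in electronic energy in the gas phase.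

Now for a different functional family, on the same geometries. What does ωB97X-D/def2-SVP say? You find a barrier in electronic energy above the reactant at its lowest located minimum at ωB97X-D/def2-SVP//B3LYP-D3(BJ)/def2-SVP in the gas phase that comes to 34.7 kcal/mol, and for the product a reaction energy of -11.8 kcal/mol in electronic energy between the reactant and the product, each at its lowest located minimum at ωB97X-D/def2-SVP//B3LYP-D3(BJ)/def2-SVP in the gas phase. With B3LYP-D3(BJ)/def2-SVP as the reference, ωB97X-D/def2-SVP//B3LYP-D3(BJ)/def2-SVP gives a barrier, counted from the reactant at its lowest located minimum, that is 6.0 kcal/mol higher, in electronic energy in the gas phase.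

One basis set remains, so what about ωB97X-D/6-311+G(d,p)? Here the saddle point comes out as a barrier in electronic energy above the reactant at its lowest located minimum at ωB97X-D/6-311+G(d,p)//B3LYP-D3(BJ)/def2-SVP in the gas phase that comes to 32.9 kcal/mol, and the product as a reaction energy of -13.9 kcal/mol in electronic energy between the reactant and the product, each at its lowest located minimum at ωB97X-D/6-311+G(d,p)//B3LYP-D3(BJ)/def2-SVP in the gas phase. With B3LYP-D3(BJ)/def2-SVP as the reference, ωB97X-D/6-311+G(d,p)//B3LYP-D3(BJ)/def2-SVP gives a barrier, counted from the reactant at its lowest located minimum, that is 4.2 kcal/mol higher, in electronic energy in the gas phase.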